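Bonds to make and break, read off `O=C1CC[N+:3](=[CH2:2])[N-:8]1.C1COC(C[C:1]#[CH:9])O1>>O=C1CC[N:3]2[CH2:2][C:1](CC3OCCO3)=[CH:9][N:8]12`: C2-C1 and N8-C9 form, while C2-N3 drops to a single bond and C1-C9 goes from triple to double. The step drawn here, read from left to right, is a 1,3-dipolar cycloaddition of an azomethine imine to an alkyne.

The azomethine imine `[CH2:2]=[N+:3]1CCC(=O)[N-:8]1` is built on a five-membered ring of N3, N8, a carbonyl carbon and two methylene carbons. N8 carries the formal negative charge and is bonded to N3 and to the carbonyl carbon. N3 carries the formal positive charge and holds C2 outside the ring as a methylene end, with a double bond between them. The alkyne `[CH:9]#[C:1]CC1OCCO1` is terminal: C9 bears one hydrogen, and C1 bears a methylene group. That methylene links the triple bond to a second five-membered ring, made of two oxygens and three carbons, through the ring carbon that stands between the two oxygens.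

The drawing pairs the methylene end C2 with the substituted alkyne carbon C1, and N8 with the hydrogen-bearing alkyne carbon C9. In the product `O=C1CC[N:3]2[CH2:2][C:1](CC3OCCO3)=[CH:9][N:8]12` a new five-membered ring of N3, C2, C1, C9 and N8 shares the nitrogen-nitrogen bond with the old ring, giving a bicycle. C1 now bears C2 beside its side chain, C9 bears N8 beside its hydrogen, and both nitrogens are neutral, each with three single bonds.

Counted from the separated molecules: electronic energies, gas phase, geometries from B3LYP-D3(BJ)/def2-SVP throughout. +5.4 kcal/mol: by so much this step's barrier moves from B3LYP-D3(BJ)/def2-SVP, 4.0 kcal/mol, to B3LYP-D3(BJ)/def2-TZVP, 9.4 kcal/mol. The moves of 392 steps computed alike in its class have the median +4.2 kcal/mol; the middle eight tenths reach from +3.2 kcal/mol to +5.2 kcal/mol: this step lies over the upper end of that span. On a next step computed alike the B3LYP-D3(BJ)/def2-SVP barrier and the class's median together estimate the barrier that B3LYP-D3(BJ)/def2-TZVP would give, allowance 1.0 kcal/mol: it held in eight of ten or more of these steps. With no median added, this step's two barriers, 4.0 kcal/mol and 9.4 kcal/mol, are 5.4 kcal/mol apart; after the median is added the sum, 8.2 kcal/mol, stands 1.2 kcal/mol away, outside the allowance. This step is itself among the 392 steps counted.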